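The bonds to make and break, in `O=[S@:9](C1CCC1)[O:5][CH2:1][C:4](Cl)=[CH2:2]>>O=[S:9](C1CCC1)([CH2:2][C:4](Cl)=[CH2:1])=[O:5]`: C2-S9 forms and C1-O5 breaks. Look at the left side. S9 carries the four-membered carbon ring, an oxygen held by a double bond, and O5. From O5 the chain runs through C1 to C4, and C4 bears the chlorine and the double bond out to C2. On the right side the chain hangs on sulfur by C2, the other end of the allyl unit. C2-C4 drops to a single bond, C4-C1 rises to a double bond, and O5-S9 rises to a double bond, which leaves sulfur with two oxygens and two carbons around it. As drawn, from left to right, this step is a [2,3] rearrangement of an allyl sulfinate to an allyl sulfone.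

The saddle point and the minima on both sides were optimised at B3LYP-D3(BJ)/def2-SVP, and at that saddle point the reacting atoms S9, O5, C1, C4 and C2 form a ring of five atoms. Every other level here is a single point on those structures. What does it cost to reach this saddle point from the sulfinate? And how far does that number differ from level to level?

Unless the sentence names something else, read every energy as electronic energy at B3LYP-D3(BJ)/def2-SVP in the gas phase and every barrier as measured from the reactant at its lowest located minimum. The step then costs a 35.8 kcal/mol barrier above the reactant at its lowest located minimum, in electronic energy at B3LYP-D3(BJ)/def2-SVP in the gas phase. Of the single points, the first one gives a 35.0 kcal/mol barrier above the reactant at its lowest located minimum, in electronic energy at B3LYP/6-31G(d)//B3LYP-D3(BJ)/def2-SVP in the gas phase. The next one, on those same structures, comes to a 42.3 kcal/mol barrier above the reactant at its lowest located minimum, in electronic energy at M06-2X/6-311+G(d,p)//B3LYP-D3(BJ)/def2-SVP in the gas phase.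

Now the other end of the path, the sulfone against the sulfinate. The geometry's own level puts the step at a 1.7 kcal/mol reaction energy between the reactant and the product, each at its lowest located minimum, in electronic energy at B3LYP-D3(BJ)/def2-SVP in the gas phase. The first single point comes to a -0.7 kcal/mol reaction energy between the reactant and the product, each at its lowest located minimum, in electronic energy at B3LYP/6-31G(d)//B3LYP-D3(BJ)/def2-SVP in the gas phase. The second stands at a 0.4 kcal/mol reaction energy between the reactant and the product, each at its lowest located minimum, in electronic energy at M06-2X/6-311+G(d,p)//B3LYP-D3(BJ)/def2-SVP in the gas phase.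

Now each single point against the level of the geometry, in the same order. With B3LYP-D3(BJ)/def2-SVP as the reference, B3LYP/6-31G(d)//B3LYP-D3(BJ)/def2-SVP moves the barrier, counted from the reactant at its lowest located minimum, by no more than 0.8 kcal/mol, in electronic energy in the gas phase: the two values count as about the same. With B3LYP-D3(BJ)/def2-SVP as the reference, M06-2X/6-311+G(d,p)//B3LYP-D3(BJ)/def2-SVP gives a barrier, counted from the reactant at its lowest located minimum, that is 6.5 kcal/mol higher, in electronic energy in the gas phase. Outside that comparison, ωB97M-V/def2-TZVP, which benchmarks usually find more accurate, gives this step a barrier of 36.6 kcal/mol and a reaction energy of -12.3 kcal/mol on the same geometries. In electronic energy the step is therefore downhill, not uphill.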